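`C/[N+:6]([CH2-:2])=[CH:5]/C#N.CO[C:8](C)=[CH2:3]`

The bonds at issue are C5-C8 and C2-C3, and the step as drawn is `C/[N+:6]([CH2-:2])=[CH:5]/C#N.CO[C:8](C)=[CH2:3]>>CO[C@@:8]1(C)[C@@H:5](C#N)[N:6](C)[CH2:2][CH2:3]1`. The step drawn here, read from left to right, is a 1,3-dipolar cycloaddition of an azomethine ylide to an alkene.

What does the left side hold? The azomethine ylide has a positively charged N6 at its centre. N6 bears a methyl group and is single-bonded to C2, a methylene end with a negative formal charge. It is double-bonded to C5, which carries one hydrogen and the cyano group. The alkene is a separate, neutral molecule: C3, a methylene end, is double-bonded to C8, and C8 carries a methoxy group and a methyl group.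

What stands on the right side? The product is one neutral molecule with no formal charges, built on a five-membered ring of four carbons and one nitrogen.

Which bonds are new, and which are gone? C5-C8 forms between the two substituted ends. C2-C3 forms between the two methylene ends. C8-C3 drops to a single bond. The double bond at N6 is lost as well, and N6 holds three single bonds on the product side, to C2, C5 and its methyl group.

What do the reacting carbons look like in the product? C5 and C8 are stereocentres as drawn, and C2 and C3 are both methylene groups of the ring.

Electronic energies in the gas phase are used throughout; both levels are run on one set of geometries, from B3LYP-D3(BJ)/def2-SVP; reaction energies are differences between the separate, relaxed molecules of the two sides. For this step the calculation gives a reaction energy of -41.9 kcal/mol at B3LYP/def2-SVP and of -50.9 kcal/mol at B3LYP-D3(BJ)/def2-SVP; that is a shift of -9.0 kcal/mol. For this class (449 counted steps), the shift has a median of -8.0 kcal/mol, eight of ten from -9.3 kcal/mol to -6.5 kcal/mol; this step, one of those counted, lies inside that span. For a further step in this class, its reaction energy at B3LYP/def2-SVP less 8.0 kcal/mol stands for the one at B3LYP-D3(BJ)/def2-SVP, usually to within 1.5 kcal/mol, that span's farthest reach from its median; that margin is on the change of level alone. Worked on this step, -41.9 kcal/mol less 8.0 kcal/mol makes -49.9 kcal/mol, against -50.9 kcal/mol at B3LYP-D3(BJ)/def2-SVP; the difference, 1.0 kcal/mol, is inside the margin.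

How often such an estimate holds was counted on some computed cases of the class; for further cases it may hold less often.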